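The step under discussion is `CC(O)N=[C:2]=[O:8].C[CH3:1]>>CC(O)/N=[C:2](\[OH:8])[CH2:1]C`. On the left stand two molecules, the isocyanate `CC(O)N=[C:2]=[O:8]` and ethane, `C[CH3:1]`. C2 is the central carbon of the isocyanate group: it carries a double bond to O8, a double bond to the nitrogen, and no hydrogen. That nitrogen bears a hydroxyethyl group, whose attached carbon carries a hydroxyl group, a methyl group and a hydrogen. In ethane, C1 carries three hydrogens, H1 among them, and a methyl group as its one carbon neighbour. Neither molecule holds a ring, and neither carries a formal charge. The steps of its class are taken from two public data sets and computed anew: those in which the same pattern of bonds between the same elements forms, breaks and changes in order.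

Two molecules enter and one product leaves. In this single step two bonds form and one breaks: C1-C2 forms, O8-H1 forms, and C1-H1 breaks. H1 therefore starts on the ethane carbon C1 and ends on O8, the oxygen of the isocyanate group. C2-O8 drops to a single bond. The double bond between C2 and the nitrogen is drawn on both sides of the arrow, and the hydroxyethyl group stands outside the bond changes as drawn. At the saddle point the reacting atoms form a ring of four atoms: C1, C2, O8 and H1. New in the product, `C[CH2:1]/[C:2]([OH:8])=N/C(C)O`, are the C1-C2 bond and the O8-H1 bond: C2 now bears an ethyl group and a hydroxyl group beside its double bond to the nitrogen, and C1 is the methylene carbon of that ethyl group.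

The geometries come from B3LYP-D3(BJ)/def2-SVP; the barriers, electronic energies in the gas phase, count from the separated molecules. From B3LYP/def2-SVP to B3LYP-D3(BJ)/def2-SVP this step's barrier goes from 82.5 kcal/mol to 77.8 kcal/mol: by -4.7 kcal/mol. Over 89 steps of the class, computed alike, that change has a median of -4.8 kcal/mol; its middle eight tenths run from -6.6 kcal/mol to -3.8 kcal/mol: this step lies inside that span. For a next step of this class computed alike: add the class's median to the barrier at B3LYP/def2-SVP and allow for 1.8 kcal/mol: in eight of ten or more of these steps the sum lay that near the barrier at B3LYP-D3(BJ)/def2-SVP. For this step the sum is 77.7 kcal/mol and the barrier at B3LYP-D3(BJ)/def2-SVP 77.8 kcal/mol: 0.1 kcal/mol apart, within the allowance; without the median added the miss is 4.7 kcal/mol; this step is itself among the 89 steps counted.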